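Look at what sits on the reacting atoms in `CC[N+:4](=[CH2:7])[O-:3].COC(=O)C[C:8](C)=[CH2:6]>>CC[N:4]1[CH2:7][CH2:6][C@@:8](C)(CC(=O)OC)[O:3]1`. N4 carries the ethyl group and a double bond to C7, a bare methylene end, and O3 hangs on N4 with its negative charge. In the alkene, C6 is a methylene end as well, while C8 bears a methyl group and a side chain ending in the ester group. Two new bonds must form, C7-C6 and O3-C8, and C7-N4 and C6-C8 each drop to a single bond. That closes a ring of five atoms: O3, N4, C7, C6 and C8.

The step drawn here, read from left to right, is a 1,3-dipolar cycloaddition of a nitrone to an alkene.

The forecaster reasoned that the ester group would do little electronically with one carbon between it and the alkene. The forecaster expected a barrier a little above that of an alkene with one substituent at its end. The forecaster expected the ring closure to pay strongly in energy, with one carbon-carbon pi bond and the dipole traded for two new sigma bonds. It thought the new quaternary centre at C8 and the conjugation given up in the nitrone would trim that gain somewhat.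

Energies are given in electronic energy at ωB97M-V/def2-TZVP//B3LYP-D3(BJ)/def2-SVP in the gas phase and a barrier is counted from the separated molecules, unless something else is named. The transition state computed for this step is the endo one. The calculation arrives at a barrier that comes to 11.1 kcal/mol above the separated molecules, in electronic energy at ωB97M-V/def2-TZVP//B3LYP-D3(BJ)/def2-SVP in the gas phase. On the height of this climb, the blind forecast of 14.5 kcal/mol for the barrier in electronic energy above the separated molecules at ωB97M-V/def2-TZVP//B3LYP-D3(BJ)/def2-SVP in the gas phase lies 3.4 kcal/mol over the calculated value.

Zero-point energy brings a barrier that comes to 12.6 kcal/mol above the separated molecules, in electronic energy with zero-point energy at ωB97M-V/def2-TZVP//B3LYP-D3(BJ)/def2-SVP in the gas phase. The enthalpy scale has a barrier that comes to 11.9 kcal/mol above the separated molecules, in enthalpy at ωB97M-V/def2-TZVP//B3LYP-D3(BJ)/def2-SVP in the gas phase. The move to free energy gives a barrier that comes to 26.5 kcal/mol above the separated molecules, in free energy (harmonic, 1 atm) at ωB97M-V/def2-TZVP//B3LYP-D3(BJ)/def2-SVP in the gas phase. The low-mode treatment leaves a barrier that comes to 26.7 kcal/mol above the separated molecules, in free energy (low modes after Grimme, 1 atm) at ωB97M-V/def2-TZVP//B3LYP-D3(BJ)/def2-SVP in the gas phase.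

The standard state of a free energy for dissolved molecules is a concentration of a mole per litre in place of a pressure of an atmosphere. On that footing the harmonic treatment gives a barrier that comes to 24.7 kcal/mol above the separated molecules, in free energy (harmonic, 1 M) at ωB97M-V/def2-TZVP//B3LYP-D3(BJ)/def2-SVP in the gas phase. The low-mode treatment then gives a barrier that comes to 24.8 kcal/mol above the separated molecules, in free energy (low modes after Grimme, 1 M) at ωB97M-V/def2-TZVP//B3LYP-D3(BJ)/def2-SVP in the gas phase.

The path ends with a reaction energy of -28.9 kcal/mol between the minima at the two ends of the path, in electronic energy at ωB97M-V/def2-TZVP//B3LYP-D3(BJ)/def2-SVP in the gas phase. The same path also has a reaction energy of -22.6 kcal/mol between the minima at the two ends of the path, in electronic energy at B3LYP-D3(BJ)/def2-SVP in the gas phase. The product side comes in with a reaction energy of -40.0 kcal/mol between the separate, relaxed molecules of the two sides, in electronic energy at ωB97M-V/def2-TZVP//B3LYP-D3(BJ)/def2-SVP in the gas phase. The blind forecast of -30.0 kcal/mol for the reaction energy in electronic energy between the separate, relaxed molecules of the two sides at ωB97M-V/def2-TZVP//B3LYP-D3(BJ)/def2-SVP in the gas phase lies 10.0 kcal/mol over the calculated value.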